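Start with the groups on and beside the reacting atoms, as drawn in this step: `CC(=O)[N:8]=[S@@:9](C1CC1)[CH2:5][CH:7]=[CH2:2]>>CC(=O)[N:8]([CH2:2][CH:7]=[CH2:5])[S:9]C1CC1`. The step drawn here, read from left to right, is a [2,3] rearrangement of an allyl sulfilimine to an N-allyl sulfenamide. What do you find at sulfur in the reactant? S9 carries three partners: a cyclopropyl group, the methylene carbon C5 and the nitrogen N8, and its link to N8 is drawn double. N8 bears an acetyl group. Beside C5 stands C7, a carbon with one hydrogen, and C7 is joined by a double bond to the terminal methylene carbon C2. What does the product look like? Its nitrogen N8 has three partners: the acetyl group, S9 and C2. Its sulfur S9 has two, N8 and the cyclopropyl group. Which bond is new, and between which atoms? C2-N8 forms, joining the terminal carbon of the allyl unit to nitrogen. Which one is gone? C5-S9 breaks, and C5 has no bond to sulfur on the product side. What happens between the two ends of the allyl unit? C7-C5 rises to a double bond, and C2-C7 drops to a single bond. The sulfur-nitrogen bond, drawn double in the reactant, is drawn single in the product. Each reaction energy is taken between the reactant and the product, each at its lowest located minimum; electronic energies in the gas phase are used throughout; the geometries come from B3LYP-D3(BJ)/def2-SVP and stay the same at both levels. This step's reaction energy reads -22.5 kcal/mol at M06-2X/def2-TZVP and -21.0 kcal/mol at ωB97M-V/def2-TZVP: the reaction energy shifts by +1.5 kcal/mol. Within the class, over 70 counted steps, the same change of level shifts the reaction energy by +1.2 kcal/mol in the median, by +0.4 kcal/mol to +1.8 kcal/mol in eight of ten; this step, one of those counted, lies inside that span. With a further step of this class in hand, the reaction energy at ωB97M-V/def2-TZVP is estimated as the one at M06-2X/def2-TZVP plus 1.2 kcal/mol, with a margin of 0.8 kcal/mol, as far as that span reaches from the median; the margin tells how well the one level can stand in for the other in this class, not how accurate either is; a margin of more than half the median (0.8 kcal/mol on 1.2 kcal/mol) leaves the sign of the shift settled in eight cases of ten and its size open between +0.4 kcal/mol and +1.8 kcal/mol: what carries over is which way, not how far. Applied to this step, the rule turns -22.5 kcal/mol into -21.3 kcal/mol (plus 1.2 kcal/mol), where ωB97M-V/def2-TZVP gives -21.0 kcal/mol; the two values lie 0.3 kcal/mol apart, inside the margin; taken over unchanged, the value at M06-2X/def2-TZVP would lie 1.5 kcal/mol from the one at ωB97M-V/def2-TZVP.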